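Two bonds have to be made in `COc1cccc([C:4]#[N+:2][S-:9])c1.C[C:7]#[C:6]Br>>COc1cccc(-[c:4]2[n:2][s:9][c:7](C)[c:6]2Br)c1`: C4-C6 and S9-C7. The step drawn here, read from left to right, is a 1,3-dipolar cycloaddition of a nitrile sulfide to an alkyne.

The left-hand partner, `COc1cccc([C:4]#[N+:2][S-:9])c1`, is an aryl ring with a methoxy group, and the nitrile sulfide unit sits on the ring position meta to that methoxy group. C4 is the carbon of that unit: it is tied to the aryl ring on one side and to N2 by a triple bond on the other. N2 carries the formal plus charge, and S9, at the end of the chain, carries the formal minus charge. The unit reads C4, N2, S9 in a row, and its two ends, C4 and S9, are the atoms that take up the new bonds.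

The other partner, `C[C:7]#[C:6]Br`, is a small alkyne with two different ends. C6 carries a bromine atom, C7 carries a methyl group, and C6-C7 is the triple bond between them. The drawing pairs the ends in one particular way: C4 goes to C6, the bromine-bearing carbon, and S9 goes to C7, the methyl-bearing carbon.

No bond has to break outright, no atom leaves and no hydrogen moves. The nitrogen-sulfur bond stays in place, and the methoxy group and the aryl ring take part in none of the bond changes.

In `COc1cccc(-[c:4]2[n:2][s:9][c:7](C)[c:6]2Br)c1` a five-membered ring is new, made of C4, N2, S9, C7 and C6. C4-N2 and C6-C7, triple bonds in the starting molecules, are ring bonds here. C4 now bears the aryl ring, C6 the bromine atom and C7 the methyl group.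

Counted from the separated molecules: electronic energies, gas phase, geometries from B3LYP-D3(BJ)/def2-SVP throughout. -2.7 kcal/mol: by so much this step's barrier moves from M06-2X/def2-TZVP, 15.4 kcal/mol, to ωB97M-V/def2-TZVP, 12.7 kcal/mol. The 298 steps of its class computed alike show -1.8 kcal/mol in the median for that change, eight of ten between -2.5 kcal/mol and -1.2 kcal/mol: this step lies under the lower end of that span. The barrier at M06-2X/def2-TZVP with the class's median added came within 0.7 kcal/mol of the barrier at ωB97M-V/def2-TZVP in eight of ten or more of these steps: allow for as much on a next step of the class. On this step itself 15.4 kcal/mol with the median added gives 13.6 kcal/mol, 0.9 kcal/mol from the 12.7 kcal/mol at ωB97M-V/def2-TZVP: outside that allowance.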